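When a six-membered ring holding three nitrogen atoms takes up a bromoalkyne and sheds dinitrogen, how much of that rebuilding has happened at the highest point of the path?

The step as drawn is `COC(=O)[c:7]1nc[cH:4][n:3][n:9]1.Br[C:6]#[CH:8]>>COC(=O)[c:7]1nc[cH:4][c:6](Br)[cH:8]1.[N:3]#[N:9]`. As drawn, from left to right, this step is a Diels-Alder reaction of a triazine or pyridazine with an alkyne in which dinitrogen leaves in the same kinetic step. From the saddle point the path followed at this level leads down to the aromatic ring and dinitrogen and passes the bicyclic adduct's geometry without stopping at a minimum. Partner A is `COC(=O)[c:7]1nc[cH:4][n:3][n:9]1`, which bears N3, C4, C7 and N9, and partner B is `[CH:8]#[C:6]Br`, which bears C6 and C8.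

In partner A, C7 and C4 stand opposite each other in the six-membered ring, and N9 and N3, bonded to each other, link them on one side. C7 carries the ester group and C4 a hydrogen. In partner B, C6 carries the bromine and C8 a hydrogen. Two bonds form, C7-C8 and C4-C6, and two break, C7-N9 and N3-C4. N9 and N3 leave as dinitrogen. In the product, C7 is bonded to C8, C8 to C6 and C6 to C4, so the new six-membered ring holds one nitrogen atom, with the ester group on C7 and the bromine on C6.

The two ends of partner B differ, and so do C7 and C4: does one new bond run ahead of the other? Do the bonds to nitrogen give way at the same pace as the new bonds form, or do they trail? Which partner hands over electrons, and what does the bending cost?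

Lengths come next. The ring of partner A shows C7-N9 measuring 1.33 Å at the reactant end of the path and N3-C4 measuring 1.33 Å. The saddle point has 2.18 Å for C7-C8 and 2.19 Å for C4-C6 and 1.39 Å for C7-N9 and 1.38 Å for N3-C4 at the transition state. By bond order is meant the Wiberg bond order in the IAO basis, by charge the IAO charge, at B3LYP-D3(BJ)/def2-SVP. The new bonds stand at C7-C8 with a bond order of 0.33 at the transition state and C4-C6 with a bond order of 0.33. C7-C8 has covered 24% of the way to its product bond order, and C4-C6 has covered 23% of the way to its product bond order. Along the path C4-C6 and C7-C8 change together, and the step has a synchronicity of 0.86 at the transition state.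

Turning to the bonds to nitrogen, C7-N9 has covered 16% of the way to its product bond order at the transition state, and N3-C4 has covered 15% of the way to its product bond order. Along the path C7-N9 lags behind C7-C8, and along the path C7-C8 changes before N3-C4. The four forming and breaking bonds have made 19% of their change in bond order on average at the transition state, and this is an early transition state. The path runs in two stages through a single transition state, with no minimum between them.

How high is this point? What follows is electronic energy at B3LYP-D3(BJ)/def2-TZVP on geometries from B3LYP-D3(BJ)/def2-SVP in the gas phase wherever nothing else is named, with each barrier counted from the complex of the two partners. The calculation gives a barrier in electronic energy above the complex of the two partners at B3LYP-D3(BJ)/def2-TZVP//B3LYP-D3(BJ)/def2-SVP in the gas phase that comes to 26.3 kcal/mol.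

What does it cost to bend each partner into its saddle-point shape? The 22.5 kcal/mol of electronic energy to distort partner A, the 12.5 kcal/mol of electronic energy to distort partner B and the electronic interaction energy of -16.8 kcal/mol between them add up to the barrier of 18.2 kcal/mol in electronic energy above the separated molecules at B3LYP-D3(BJ)/def2-SVP in the gas phase.

Which partner gives electrons? Partner B has given up 0.04 e of charge at the transition state, and partner A has taken up 0.04 e of charge at the transition state. On the orbital side, the gap from the HOMO of partner B to the LUMO of partner A at B3LYP-D3(BJ)/def2-SVP, 4.9 eV, is smaller than the gap from the HOMO of partner A to the LUMO of partner B at B3LYP-D3(BJ)/def2-SVP, 6.7 eV.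

Where does the step end? It closes with a reaction energy of -107.9 kcal/mol in electronic energy between the minima at the two ends of the path at B3LYP-D3(BJ)/def2-TZVP//B3LYP-D3(BJ)/def2-SVP in the gas phase.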